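Two bonds break in the reaction as drawn, `COC(=O)[C:3]1=[CH:1][C@H:2]2[C@@H]([N+](=O)[O-])C[C@@H:7]1[O:5][C:8]2=O>>COC(=O)[C:3]1=[CH:7]C[C@H]([N+](=O)[O-])[CH:2]=[CH:1]1.O=[C:8]=[O:5]`: C2-C8 and C7-O5. As drawn, from left to right, this step is a retro-Diels-Alder loss of carbon dioxide from the bicyclic adduct of a 2-pyrone and an alkene. No new bond joins atoms that were apart in the reactant, and no hydrogen moves from one atom to another.

The reactant, `COC(=O)[C:3]1=[CH:1][C@@H:2]2[C:8](=O)[O:5][C@H:7]1C[C@@H]2[N+](=O)[O-]`, is a bicycle with C2 and C7 as its bridgeheads. Three bridges of two atoms each join them: C1 and C3 make up the alkene bridge, C8 and O5 the lactone bridge, and a carbon bearing the nitro group and a methylene carbon make up the saturated bridge. Each pair of bridges closes a six-membered ring. C2 carries C1, C8, the nitro-bearing carbon and one hydrogen. C7 carries C3, O5, the methylene carbon and one hydrogen. C8 is a carbonyl carbon, bonded to O5 and doubly bonded to a second oxygen.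

The groups at the reacting atoms are few. C3 bears the methyl ester group and is bonded to C7, so the ester-bearing carbon stands next to the bridgehead that holds the ring oxygen. C1 bears a hydrogen and is bonded to C2, and the nitro-bearing carbon is another carbon neighbour of C2. C2-C8 therefore lies at the bridgehead beside the nitro group, and C7-O5 at the bridgehead beside the ester group.

With C2-C8 and C7-O5 broken, C8 leaves with O5 and the carbonyl oxygen as carbon dioxide, `O=[C:8]=[O:5]`, and O5-C8 rises to a double bond. In the six-membered carbon ring that remains, C1-C3 drops to a single bond, while C2-C1 and C3-C7 each rise to a double bond. That ring is the cyclohexadiene `COC(=O)[C:3]1=[CH:7]C[C@H]([N+](=O)[O-])[CH:2]=[CH:1]1`. The ester group stays on C3, an inner carbon of the diene. The nitro-bearing carbon stays bonded to C2 and to the methylene carbon, and the methylene carbon stays bonded to C7. The formal charges of the molecule are the pair within the nitro group, present on both sides of the arrow.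

At B3LYP-D3(BJ)/def2-SVP in the gas phase: electronic energies, counted from the minimum at the reactant end of the path; a bond's progress is the share made of its change in Wiberg bond order between the path's two ends. This step's barrier is 30.1 kcal/mol and its reaction energy -10.7 kcal/mol. The saddle point has C2-C8 at 1.84 Å (bond order 0.54) and C7-O5 at 2.13 Å (bond order 0.29). There the two breaking bonds have come 55% of their way on the mean; in its class, 246 steps computed alike, the median is 54% and eight of ten lie between 53% and 55%: this step lies at the upper edge of that span, within a point of its end. These steps split at their median reaction energy, -9.5 kcal/mol: the more downhill half has its saddle points at a median of 54%, the other half at 54%: within a point of each other: in this class the two halves do not part; this step is of the more downhill half. Its class beside two others computed alike, in the order of their median reaction energies; each gives that median and the median of how far the bonds have come at the saddle points: 171 steps of the kind a 1,3-dipolar cycloaddition of a nitrile ylide to an alkene: -61.9 kcal/mol, 23%; this step's own class, 246 steps: -9.5 kcal/mol, 54%; 36 steps of the kind a [2+2] cycloreversion of a beta-lactam to an alkene and an isocyanate: +13.8 kcal/mol, 66%. In 0 of every 100 steps of this step's class the bond that stands in C2-C8's place is further along at the saddle point than the one in C7-O5's, in 100 the other way round; in 0 the two are level or no call can be made; in this step C7-O5 is the further along. A next step of this step's class has one point to allow for around the class's median: eight of ten or more of its steps keep within that. At the more reliable ωB97M-V/def2-TZVP the median reaction energy for the 1,3-dipolar cycloaddition of a nitrile ylide to an alkene would be about -70 kcal/mol in place of -61.9 kcal/mol.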